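Which groups stand on and next to the reacting atoms of `C[C@]1(CO)[O:5][CH2:9]1>>C[C@]1(CO)[O+:5]=[C-:9]1.[H][H]`? What changes in this step is this: a hydrogen-hydrogen bond forms, two carbon-hydrogen bonds break and a carbon-oxygen single bond becomes a double bond; the class of this step holds steps that start from one molecule, taken from two public data sets and computed anew, that share one pattern of such changes with it. The sorting looks at the changing bonds and at which of them share an atom, at nothing beyond in the molecule; the members hold up to 8 non-hydrogen atoms.

The reactant is an epoxide, a three-membered ring of one oxygen and two carbons. The named atoms are four: C9, O5, H9a and H9b. C9 is a methylene carbon: it carries H9a and H9b, and its neighbours are O5 and the other ring carbon. That other ring carbon is bonded to O5 as well and bears a methyl group and a hydroxymethyl group. Both groups stand next to the reacting atoms, and neither stands on one.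

Which bonds change, and between which atoms? The two hydrogens come from one carbon, C9. C9-H9a and C9-H9b break, and H9a-H9b forms. C9-O5 rises to a double bond.

Which atoms make up the ring at the saddle point? C9, H9a and H9b form it, a ring of three atoms, and O5 lies outside it.

What is new in the products? In the epoxide's successor, C9 bears no hydrogen and a formal negative charge, and O5 bears a formal positive charge. The second product is a separate molecule of dihydrogen.

In this class one molecule passes through the saddle point; its barriers here are measured from the minimum at the reactant end of the path, at B3LYP-D3(BJ)/def2-SVP, gas phase, on that level's own geometries and harmonic frequencies. The zero-point energy is the vibrational energy left at absolute zero; the saddle point's share less the starting point's is added to the electronic barrier. This step has an electronic barrier of 94.0 kcal/mol; with zero-point energy it stands at 87.4 kcal/mol: a correction of -6.6 kcal/mol. -6.6 kcal/mol is the median correction over 64 of the class's steps, and -7.0 kcal/mol to -6.3 kcal/mol holds four in five of them; the step told here lies inside that range. To estimate a further step of this class, take 6.6 kcal/mol off its electronic barrier and expect to be within 0.4 kcal/mol, as for at least four in five counted steps. 94.0 kcal/mol less 6.6 kcal/mol leaves 87.4 kcal/mol; computed: 87.4 kcal/mol; the gap, 0.0 kcal/mol, lies inside the margin.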